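What can be seen here, and what cannot? A forecaster had the structures, the bonds that change, the level and the medium, and no number of any kind. The step as drawn is `C1CCCC(Nc2n[c:7](-c3c4cccnc4[nH]c3)[cH:4][c:6](c2)O)C1.[CH3:9]>>[nH]1cc([C:7]2[C@H:4]([CH3:9])[C:6](O)=CC(NC3CCCCC3)=N2)c2c1nccc2`.

What happens here is an addition of a small carbon radical to a ring carbon of a six-membered aromatic ring.

In the substrate, C4 carries a hydrogen and lies between C6, which bears the hydroxyl group, and C7, which bears the fused bicyclic group and is bonded to the ring nitrogen. The cyclohexylamino group stands on the ring carbon at the other side of that nitrogen. In the product the new bond C4-C9 has formed, and C4 carries both its hydrogen and the methyl carbon. Two things have to be known: how high the barrier is, and how long C4-C9 is at the transition state.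

The forecaster reasoned that the new carbon-carbon bond would be paid for in large part by the loss of the ring's aromatic system, so the step should be only moderately exothermic. The forecaster expected an early transition state. It reasoned that the group on C7 should lower the barrier a little because spin should gather at that carbon. The forecaster judged that the hydroxyl and amino groups should have only a small effect on a methyl radical. The forecaster expected the free energy barrier to be the electronic barrier plus an entropy penalty for bringing two separate species together at one atmosphere. It expected the forming bond to stay long at the transition state.

What kind of energy is being asked about, and from which calculation? The zero is the isolated molecules, in gas-phase free energy (298 K, 1 atm, low modes treated after Grimme). The source of energies and geometries is a neural network potential named OrbMol v2.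

How high, then, is the step? The calculation arrives at a barrier that comes to 16.8 kcal/mol. The blind guess of 16.5 kcal/mol for the barrier proved 0.3 kcal/mol too low. A single starting conformer lies behind the barrier.

And the balance between the two sides? Here the calculation finds a reaction energy that comes to -7.9 kcal/mol between the separate, relaxed molecules of both sides.

What about the geometry? The ring around C4 has C7-C4 at 1.39 Å at the path's reactant end and C6-C4 measuring 1.39 Å at the reactant end. Next stand C7-C4 measuring 1.41 Å at the saddle point and C6-C4 measuring 1.42 Å at the transition state. Then come C7-C4 measuring 1.51 Å at the end of the path, C6-C4 measuring 1.49 Å at the end of the path and C4-C9 measuring 1.55 Å in the path's last minimum.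

One length remains open, the one in question from the beginning: the optimised structure shows C4-C9 at 2.23 Å at the transition state. The forecast of 2.29 Å for C4-C9 came out 0.06 Å too long. The potential approximates ωB97M-V/def2-TZVPD. The energy of the separated reactants was raised by four tenths of a kcal/mol, a correction fitted to DFT on related steps.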